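The bonds that form and break can be read from this drawing, in which an alkylnickel bromide turns into its alkene hydride: `[Ni:4]([CH2:6][CH2:3]c1c(Cl)cc(C(=O)Nc2cc3c(cc2)[nH]nc3)cc1)([Br:5])<-[P:1](c1ccccc1)(c1ccccc1)c1ccccc1>>[NiH:4]<-1(<-[CH2:6]=[CH:3]1c1c(Cl)cc(C(Nc2ccc3[nH]ncc3c2)=O)cc1)(<-[P:1](c1ccccc1)(c1ccccc1)c1ccccc1)[Br:5]`. By the drawing, Ni4-H3 forms, and C3-H3 breaks; C3 joins Ni4 as part of the bound alkene. As drawn, the step is a beta-hydride elimination at nickel. In the starting complex Ni4 carries triphenylphosphine and bromide. Its remaining bond goes to C6, a methylene carbon bonded to C3. C3 carries H3 and an aryl ring, and that ring bears a chlorine and an amide whose nitrogen sits on an indazole. In the product, Ni4 holds the alkene through C6 and C3, which are joined by a double bond, along with P1, Br5 and H3. The aryl ring stays on C3 throughout. The neural network potential OrbMol v2 provided geometries and energies. The drawing leaves some matters open, and each can be put as a question. Is H3 already in touch with the metal before the step begins? At the start H3 and C3 are held by Ni4 in an agostic contact that is not drawn. Which atoms lie opposite each other on Ni4? On Ni4, C6 lies opposite P1 at the start and the former H3 opposite Br5 at the end; forms with the ligands rearranged were not examined. Which spin state does the complex carry? The complex was taken as a singlet throughout. The geometry comes next, beginning with the atoms around the moving hydrogen. C3-H3 is 1.21 Å at the outset, and Ni4-C3 is 2.09 Å at the outset. At the top Ni4-H3 is 1.44 Å; it is 1.64 Å at the outset and 1.43 Å at the finish. No length is given for C3-H3 at the saddle, where the method is less sure. The carbon chain on the metal comes next. C6-C3 passes from 1.48 Å at the outset to 1.40 Å at the top and to 1.36 Å at the finish, and Ni4-C6 is 1.88 Å at the outset and 2.01 Å at the top. The other ligands complete the picture. At the outset Ni4-P1 is 2.26 Å, at the top 2.19 Å, at the finish 2.15 Å, and Ni4-Br5 is 2.29 Å at the outset, 2.35 Å at the top and 2.37 Å at the finish. At the top the angle C6-Ni4-Br5 comes to 94°; it is 96° at the outset and 90° at the finish. How much energy does the step cost, and where does it end? OrbMol v2 was fitted to ωB97M-V/def2-TZVPD; a small network trained at that level on like steps corrected the electronic energies. The energies can now be read in turn. Counting starts at the starting minimum, in gas-phase electronic energy, save where noted. The forward step has a 2.2 kcal/mol barrier in electronic energy. The barrier is that of a single starting conformer. The same step carries a free energy barrier of 2.0 kcal/mol at 298 K and one atmosphere (Grimme's treatment of low modes). The thermal terms come from the potential without the correction. The end lies at 0.9 kcal/mol in electronic energy against the start, which counts as level. In free energy at 298 K, end minus start is 0.4 kcal/mol. One barrier of the step, forward or back, lies near the method's error. Zero-point energy is missing from the electronic energies, while a hydrogen moves in this step. Counting zero-point energy, less than one kcal/mol is left of the reverse barrier.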